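`C=[C:1](N)/[N+:5]([O-])=[N:6]/C`

In step 1 N6-C1 forms and C1-N5 breaks. What that leaves behind is read off the two drawings. The starting molecule is `C=C(N)/[N+]([O-])=N/C`, with labels `C=[C:1]([NH2:9])/[N+:5]([O-])=[N:6]/C`. Its centre is the vinylic carbon C1, which carries a terminal methylene group by a double bond, the amino nitrogen N9 and the nitrogen N5. N5 is drawn with a formal positive charge, a negatively charged oxygen and a double bond to N6. N6 in turn holds a methyl group. In this molecule C1 and N6 are not bonded, and N5 stands between them. The product of the first step is `C=C(N)N(C)N=O`, with labels `C=[C:1]([N:6](C)[N:5]=O)[NH2:9]`. Here the carbon substituent sits on N6 in place of N5. N6 has three single bonds, one to C1, one to its methyl group and one to N5. N5 has two neighbours, N6 and the oxygen, and the oxygen is drawn doubly bonded, which makes a nitroso group on N6. The formal charges of the reactant are gone from the drawing, and the nitrogen-nitrogen bond that was drawn double is drawn single. The methylene group and the amino group on C1 are drawn alike on both sides, and the count of atoms is unchanged: the step is a rearrangement of one molecule into one molecule.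

How far has each of the two changing bonds come at the saddle point? For the quantities that answer this, the bond orders are of Wiberg's kind, in the IAO basis and the charges are IAO charges, at B3LYP-D3(BJ)/def2-SVP on the data set's geometries. The optimised saddle point has 1.94 Å for N6-C1 and 1.81 Å for C1-N5 at the saddle point of step 1. It shows a bond order of 0.35 for N6-C1 and a bond order of 0.43 for C1-N5. How high does this structure lie? At B3LYP-D3/TZVP in the gas phase, all energies are electronic energies, without zero-point or thermal corrections; a barrier counts from the side before its step, each molecule optimised on its own. The energies are the RGD1 data set's own, at B3LYP-D3/TZVP; the set tied each saddle point to its reaction by a trained classifier and reports no path followed from any of them at a DFT level; bond orders and charges are ours, at B3LYP-D3(BJ)/def2-SVP on its geometries. The calculation finds a barrier of 50.0 kcal/mol for step 1. Between the two sides it gives a reaction energy of -8.4 kcal/mol for step 1.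

Labels run through the whole chain; which of several like atoms carries a label into the next step is our convention and no finding. In step 2 N9-N5 forms and C1-N9 and N6-N5 break. The reactant of the second step is the nitroso compound `C=[C:1]([N:6](C)[N:5]=O)[NH2:9]`. In it C1 carries both N9 and N6, and N6 carries N5. The four atoms N9, C1, N6 and N5 stand in a row, and the two outer atoms of that row, N9 and N5, are not bonded to each other. At the saddle point the reacting atoms form a ring of four atoms. The product side holds two molecules, `C=C=NC`, with labels `C=[C:1]=[N:6]C`, and `NN=O`, with labels `O=[N:5][NH2:9]`. In the carbon fragment C1 has two neighbours, the methylene carbon and N6, and both bonds are drawn double. N6-C1 rises to a double bond. N6 keeps its methyl group and has lost the nitroso group. The small fragment consists of the amino nitrogen N9, the nitroso nitrogen N5 and the oxygen. N5 is bonded there to N9 and not to N6, and N9 is not bonded to C1. N9 is drawn with two hydrogens in the reactant and in the product alike.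

What does the four-membered ring look like in numbers? The computed saddle point has 1.78 Å for N9-N5 and 1.90 Å for C1-N9 and 2.24 Å for N6-N5 at the saddle point of step 2. The three bonds that form or break show a bond order of 0.70 for N9-N5, a bond order of 0.44 for C1-N9 and a bond order of 0.25 for N6-N5. The remaining side of the ring has a bond order of 1.59 for N6-C1. The climb comes out as a barrier of 69.0 kcal/mol for step 2. Between its two sides stands a reaction energy of 27.0 kcal/mol for step 2. For the opposite direction the calculation has a reverse barrier of 42.0 kcal/mol for step 2. From the first structure to the last, by the labels: N6-C1 and N9-N5 are there at the end and were not at the start; C1-N5, C1-N9 and N6-N5 were there at the start and are not at the end.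

We have joined these steps, which the data set holds as separate entries: one entry's product is the next entry's reactant, and its energies in the two entries agree within 0.05 kcal/mol. The numbers do not say that a molecule would take this road. At the middle structure two directions can be set side by side: from the product of step 1 it is 58.4 kcal/mol back over step 1's saddle point and 69.0 kcal/mol on over step 2's: the way back is the lower one. On where this road stops: this chain ends 18.6 kcal/mol above the starting molecule. The saddle point of step 2 is placed on the scale of the starting molecule as follows: the product of step 1 lies 8.4 kcal/mol below the starting molecule; step 2's barrier is 69.0 kcal/mol; so its saddle point lies 60.6 kcal/mol above the starting molecule. On the top of this chain of steps: the saddle point of step 2, 60.6 kcal/mol above the starting molecule, is the highest point of this chain. On the two steps held against each other: judged by electronic energy, step 2 is the slowest step of this chain: its barrier, 69.0 kcal/mol, is the largest, and it is also the largest rise to any later saddle point.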